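Question: how high is the barrier when dihydrogen adds across the alkene of `[CH2:5]=[C:8](C)OC([CH3:7])(O)O` through a ring of shifting hydrogens, and what does the transition state look like?

The forecaster could see the drawn structures, the list of bonds that change, and the method and medium to be used. No computed energy, length or bond order lay before it. To fix the names, partner A is `[H][H]`, which bears Ha and Hb, and partner B is `[CH2:5]=[C:8](C)OC([CH3:7])(O)O`, which bears C5, C7, C8 and H7. The labelled reaction is `C[C:8](OC(O)(O)[CH3:7])=[CH2:5].[H][H]>>C[CH:8](OC(O)(O)[CH3:7])[CH3:5]`. Three bonds form: C7-Hb, C5-Ha and C8-H7. Two bonds break: Hb-Ha and C7-H7. The C8-C5 double bond drops to a single bond. The product is `C[CH:8]([CH3:5])OC([CH3:7])(O)O`. In words, the dihydrogen molecule is split between the terminal alkene carbon C5 and the methyl carbon C7. The hydrogen H7 that C7 gives up goes to the internal alkene carbon C8. At the transition state the reacting atoms form a ring of six atoms.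

The forecaster reasoned that nothing in these structures would help such a transfer. It thought that the methyl hydrogen was an ordinary one, neither allylic nor otherwise weakened. In the forecaster's view the carbon bearing three oxygens and the ether oxygen should offer no conjugated relay between C7 and C8. The forecaster judged the bond of dihydrogen to be strong and nonpolar. It reasoned that the ether oxygen would push density toward C5, so that this carbon should not be especially electrophilic. The forecaster concluded that breaking both strong bonds in the same step should cost a very large amount of energy. For the geometry, it expected the bond of dihydrogen to be stretched substantially but not broken. The new bond to C5 was expected to be still long, since the forecaster thought that C5 would have to wait for the hydrogen shift to bring it electron deficiency. With all bonds expected to be partly made and partly broken to like degrees, the forecaster pictured a saddle point midway along the path.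

Now the calculation, beginning with the geometry. The bond of dihydrogen starts with an Hb-Ha distance of 0.76 Å at the reactant end of the path, and the optimised saddle point has an Hb-Ha distance of 0.94 Å at the transition state. The forecast of 1.02 Å for Hb-Ha was 0.08 Å too long, which counts as a hit. At the terminal alkene carbon the same structure shows a C5-Ha distance of 1.51 Å. On this length, the forecast of 1.55 Å for C5-Ha was 0.04 Å too long, which counts as a hit. The other three distances of the ring belong to the methyl carbon and to H7: the structure has a C7-Hb distance of 1.69 Å, a C8-H7 distance of 1.33 Å and a C7-H7 distance of 1.37 Å. The vibrational analysis finds a single imaginary frequency of 1832i cm-1.

The next question is the height of this saddle point. The convention for energies: unless something else is named, an energy here is an electronic energy at ωB97M-V/def2-TZVP on geometries from B3LYP-D3(BJ)/def2-SVP in the gas phase, and a barrier is counted from the complex of the two partners. The climb comes out as an 81.2 kcal/mol barrier in electronic energy above the complex of the two partners at ωB97M-V/def2-TZVP//B3LYP-D3(BJ)/def2-SVP in the gas phase. The blind forecast of 78.0 kcal/mol for the barrier in electronic energy above the complex of the two partners at ωB97M-V/def2-TZVP//B3LYP-D3(BJ)/def2-SVP in the gas phase was 3.2 kcal/mol too low. Beyond the saddle point the path ends at the product with a reaction energy in electronic energy between the minima at the two ends of the path at ωB97M-V/def2-TZVP//B3LYP-D3(BJ)/def2-SVP in the gas phase that comes to -36.3 kcal/mol.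

What remains is the place of the saddle point between the two ends, which is a matter of bond orders. For these, the charges are IAO charges and the bond orders are of Wiberg's kind, in the IAO basis, at B3LYP-D3(BJ)/def2-SVP. In the dihydrogen molecule, Hb-Ha has covered 46% of the way to its product bond order at the transition state, and at the alkene end C5-Ha has covered 42% of the way to its product bond order. For the hydrogen that leaves the methyl group, C7-H7 has covered 52% of the way to its product bond order, and C8-H7 has covered 50% of the way to its product bond order. At the methyl carbon, C7-Hb has covered 33% of the way to its product bond order. Over the whole ring, the several forming and breaking bonds have made 45% of their change in bond order on average. As to the position, the blind forecast that the transition state would be central holds: the saddle point is central.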